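In `CO[C:8](=[CH2:7])[O:9][CH2:5]/[CH:6]=[CH:2]/OC(F)(F)F` the carbon C8 carries a methoxy group, the oxygen O9 and a double bond to the methylene carbon C7. O9 is joined to the methylene carbon C5, and C5 is joined to C6. C6 and C2 share a trans double bond, and C2 bears a trifluoromethoxy group. The chain C7, C8, O9, C5, C6, C2 thus holds six atoms, with a double bond at each of its two ends, and an oxygen substituent stands on C2 and on C8. The reaction `CO[C:8](=[CH2:7])[O:9][CH2:5]/[CH:6]=[CH:2]/OC(F)(F)F>>CO[C:8]([CH2:7][C@H:2](OC(F)(F)F)[CH:6]=[CH2:5])=[O:9]` joins those ends: C7-C2 forms and O9-C5 breaks. C8-O9 rises to a double bond, C5-C6 rises to a double bond, C7-C8 drops to a single bond and C6-C2 drops to a single bond. The product `[CH2:5]=[CH:6][C@H:2]([CH2:7][C:8](=[O:9])OC)OC(F)(F)F` is a methyl ester with a vinyl group and the trifluoromethoxy group on the stereocentre C2.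

Both rival paths make and break exactly these bonds and arrive at this one product. They part by name alone: at the transition state the reacting atoms form a ring of six atoms, a chair on one path and a boat on the other.

The forecaster reasoned that a boat would eclipse the two ends of the array and bring C8 and C6 close across the ring. It argued that the methoxy group on C8 would be pushed toward C6 in the boat. The trifluoromethoxy group on C2 would sit close to O9 there, and that contact should add some repulsion. In the chair the two groups would stay clear of each other. The forecaster expected that the chair would have the lower barrier. The forecaster thought that the gap would be of the usual kind for such a rearrangement, perhaps a little wider because of the oxygenated groups.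

What follows is electronic energy at ωB97M-V/def2-TZVP on geometries from B3LYP-D3(BJ)/def2-SVP in the gas phase wherever nothing else is named, with each barrier counted from the reactant at its lowest located minimum. The blind forecast that the chair path would have the lower barrier holds: the barrier in electronic energy above the reactant at its lowest located minimum at ωB97M-V/def2-TZVP//B3LYP-D3(BJ)/def2-SVP in the gas phase on the chair path, 25.8 kcal/mol, is lower than that on the boat path, 27.9 kcal/mol. As to the size of the separation, the blind forecast of 5.0 kcal/mol for the gap by which the chair path would lie below the other, both barriers taken in electronic energy above the reactant at its lowest located minimum at ωB97M-V/def2-TZVP//B3LYP-D3(BJ)/def2-SVP in the gas phase, came out 2.9 kcal/mol too large.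

Set side by side in the calculation, the barrier in electronic energy above the reactant at its lowest located minimum at ωB97M-V/def2-TZVP//B3LYP-D3(BJ)/def2-SVP in the gas phase of the boat path lies 2.1 kcal/mol above that of the chair path. The chair path is favoured over the boat path, of the paths computed. Alongside these figures, the barrier in electronic energy above the reactant at its lowest located minimum at B3LYP-D3(BJ)/def2-SVP in the gas phase on the boat path, 22.6 kcal/mol, is higher than that on the chair path, 20.9 kcal/mol. Both paths arrive at the one product, and the reaction energy in electronic energy between the separate, relaxed molecules of the two sides at ωB97M-V/def2-TZVP//B3LYP-D3(BJ)/def2-SVP in the gas phase on the chair path, -36.7 kcal/mol, and that on the boat path, -36.7 kcal/mol, are about the same.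

The transition states themselves can now be compared. The chair saddle point shows 2.44 Å for C7-C2 and 1.88 Å for O9-C5 at the chair transition state, and the boat saddle point shows 2.51 Å for C7-C2 and 1.89 Å for O9-C5 at the boat transition state. By bond order is meant the Wiberg bond order in the IAO basis, at B3LYP-D3(BJ)/def2-SVP. In the calculation, the transition state is early in both paths. Within each path, at the chair transition state, O9-C5 is further along than C7-C2, and at the boat transition state, C7-C2 is less advanced than O9-C5. Set beside each other, the two paths are about the same in the O9-C5 distance, the share of its change in bond order that C7-C2 has made and the share of its change in bond order that O9-C5 has made, all at the transition state. For the forming bond, C7-C2 at the chair transition state, 2.44 Å, is shorter than that bond at the boat transition state, 2.51 Å.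

Does the C7-C2 distance at the transition state go along with the barrier in this pair?

In this pair the lower barrier in electronic energy above the reactant at its lowest located minimum at ωB97M-V/def2-TZVP//B3LYP-D3(BJ)/def2-SVP in the gas phase goes with the shorter C7-C2 distance at the transition state.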